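`CC(=O)N(C)[C:8]#[C:6][CH2:4][O:7][CH:9]=[CH2:2]`

A: Start with the ring of atoms in which the bonds change: C2, C9, O7, C4, C6 and C8. In the reactant `CC(=O)N(C)[C:8]#[C:6][CH2:4][O:7][CH:9]=[CH2:2]` they form an open chain, a vinyl group on O7, then the methylene C4, then the alkyne whose outer carbon C8 carries the amide nitrogen.

B: And the chain ends are C2 and C8. What happens between them?

A: C2-C8 forms, and O7-C4 breaks. The bonds in between change their order as drawn: C9-O7 rises to a double bond and C4-C6 rises to a double bond. C2-C9 drops to a single bond, and C6-C8 drops to a double bond.

B: So the product is `CC(=O)N(C)[C:8]([CH2:2][CH:9]=[O:7])=[C:6]=[CH2:4]`, an aldehyde on a methylene arm and an allene running from C8 through C6 to C4. What shape does the saddle point have?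

A: At the saddle point the reacting atoms form a ring of six atoms. The saddle point and the minima on both sides were optimised at B3LYP-D3(BJ)/def2-SVP; every other level is a single point on those structures.

B: Then my questions are these. How high is the barrier at the level of the geometries? What does each of the other levels make of it? And what does the reaction energy come to?

A: A convention before any energy: what follows is electronic energy at B3LYP-D3(BJ)/def2-SVP in the gas phase wherever nothing else is named, with each barrier counted from the reactant at its lowest located minimum. For the barriers, keeping the structures of the saddle point and of the minima on both sides as B3LYP-D3(BJ)/def2-SVP gave them, the barrier in electronic energy above the reactant at its lowest located minimum in the gas phase is 26.5 kcal/mol at B3LYP-D3(BJ)/def2-SVP, 23.8 kcal/mol at B3LYP-D3(BJ)/6-31G(d), 32.0 kcal/mol at M06-2X/6-31G(d) and 30.7 kcal/mol at ωB97X-D/6-311+G(d,p).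

B: Now the reaction energies, in the same order of levels.

A: The level of the geometries yields a reaction energy of -21.0 kcal/mol in electronic energy between the separate, relaxed molecules of the two sides at B3LYP-D3(BJ)/def2-SVP in the gas phase. With the second basis set one gets a reaction energy of -22.4 kcal/mol in electronic energy between the separate, relaxed molecules of the two sides at B3LYP-D3(BJ)/6-31G(d)//B3LYP-D3(BJ)/def2-SVP in the gas phase. Next stands a reaction energy of -18.7 kcal/mol in electronic energy between the separate, relaxed molecules of the two sides at M06-2X/6-31G(d)//B3LYP-D3(BJ)/def2-SVP in the gas phase. The fourth level returns a reaction energy of -22.2 kcal/mol in electronic energy between the separate, relaxed molecules of the two sides at ωB97X-D/6-311+G(d,p)//B3LYP-D3(BJ)/def2-SVP in the gas phase.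

B: Back to the barrier, then. Which way does each single point shift it against the level of the geometries, and by how much?

A: Taking them one by one, in electronic energy in the gas phase, the change from B3LYP-D3(BJ)/def2-SVP to B3LYP-D3(BJ)/6-31G(d)//B3LYP-D3(BJ)/def2-SVP lowers the barrier, counted from the reactant at its lowest located minimum, by 2.7 kcal/mol.

B: And the third level?

A: There, in electronic energy in the gas phase, the change from B3LYP-D3(BJ)/def2-SVP to M06-2X/6-31G(d)//B3LYP-D3(BJ)/def2-SVP raises the barrier, counted from the reactant at its lowest located minimum, by 5.5 kcal/mol.

B: That leaves one.

A: For the fourth level, in electronic energy in the gas phase, the change from B3LYP-D3(BJ)/def2-SVP to ωB97X-D/6-311+G(d,p)//B3LYP-D3(BJ)/def2-SVP raises the barrier, counted from the reactant at its lowest located minimum, by 4.2 kcal/mol.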